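In `CC(C)(C)[N+:6](=[CH2:8])[O-:2].FC(F)(F)[C:3]#[CH:5]>>CC(C)(C)[N:6]1[CH2:8][CH:5]=[C:3](C(F)(F)F)[O:2]1`, which bonds have to be made, which have to be broken, and what does the step cost?

The step drawn here, read from left to right, is a 1,3-dipolar cycloaddition of a nitrone to an alkyne.

Two bonds have to be made: C8-C5 and O2-C3. Nothing is broken outright as drawn: C8-N6 drops to a single bond, and C5-C3 drops to a double bond.

Now look at each partner. The nitrone is `CC(C)(C)[N+:6](=[CH2:8])[O-:2]`. Its nitrogen, N6, carries a positive formal charge and has three neighbours: C8 through a double bond, O2 through a single bond, and the quaternary carbon of a tert-butyl group. O2 is bonded to N6 alone and carries the negative formal charge. C8 is a methylene end with two hydrogens. So C8, N6 and O2 make a three-atom chain with C8 and O2 at its ends.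

The alkyne is `FC(F)(F)[C:3]#[CH:5]`. Its two reacting carbons are joined by a triple bond. C5 is the terminal carbon and bears one hydrogen, and C3 bears the trifluoromethyl group.

The labels give the pairing: the methylene end C8 meets the hydrogen-bearing C5, and O2 meets C3, the carbon with the trifluoromethyl group. At the saddle point the reacting atoms form a ring of five atoms: N6, C8, C5, C3 and O2.

The product, `CC(C)(C)[N:6]1[CH2:8][CH:5]=[C:3](C(F)(F)F)[O:2]1`, holds a new five-membered ring. In it, C8 bears two hydrogens and is bonded to C5, C5 bears its hydrogen and a double bond to C3, and C3 bears the trifluoromethyl group and O2. N6 still bears the tert-butyl group, and neither N6 nor O2 carries a formal charge now.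

B3LYP-D3(BJ)/def2-SVP for energies, geometries and harmonic frequencies alike, ideal gases at 298.15 K and 1 atm each; in this class two molecules meet at the saddle point, and barriers count from the separated molecules.

From electronic to Gibbs free energy a barrier adds three changes: zero-point energy, thermal enthalpy, and entropy times minus the temperature.

A correction of +13.1 kcal/mol leads from 2.9 kcal/mol in electronic energy to 16.0 kcal/mol in free energy.

The entropy term alone comes to +12.4 kcal/mol: at the saddle point two molecules move as one unit, and free motion has turned into vibration.

Over 201 counted reactions of the class: a median of +13.1 kcal/mol, +12.0 kcal/mol to +14.2 kcal/mol for four in five; here it lies inside that range.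

A margin of 1.1 kcal/mol around the electronic barrier plus 13.1 kcal/mol took in at least four in five of these reactions: keep it for a further reaction.

Here: 16.0 kcal/mol by the sum, 16.0 kcal/mol by the calculation: 0.0 kcal/mol apart, inside the margin.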